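`C1CC1[C:2]#[N+:1][O-:5].Clc1cccc([C:6]#[N:9])c1`

What does one group on C2 do to the barrier of this ring closure, and to each of its two new bonds? Let us put the cyclopropyl member on the board: `C1CC1[C:2]#[N+:1][O-:5].Clc1cccc([C:6]#[N:9])c1>>Clc1cccc(-[c:6]2[o:5][n:1][c:2](C3CC3)[n:9]2)c1`. We read it atom by atom. In `C1CC1[C:2]#[N+:1][O-:5]` the chain runs from C2 through N1 to O5, with C2-N1 drawn as a triple bond, a formal plus charge on N1 and a formal minus charge on O5. In `Clc1cccc([C:6]#[N:9])c1` the nitrile carbon C6 carries N9 by a triple bond, and the aryl ring beyond it holds a chlorine. Two bonds form, C2-N9 and O5-C6, and a ring of five atoms closes: C2, N1, O5, C6 and N9.

Now we change one thing. The second member starts from `FC(F)(F)[C:2]#[N+:1][O-:5]`, with the same nitrile partner. The trifluoromethyl group stands in the place of the cyclopropyl group, directly on C2, an atom that gains a bond. Three things are open on the board. How high is each barrier? Does the change touch C2-N9, the bond at the substituted carbon, or O5-C6 at the oxygen end? How evenly do the two bonds come in?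

Before any number, we fix our footing: unless something else is named, barriers are counted from the separated molecules and given in electronic energy, in the gas phase, at ωB97M-V/def2-TZVP//B3LYP-D3(BJ)/def2-SVP. With that agreed, the calculation tells us that from the cyclopropyl member to the trifluoromethyl member the barrier in electronic energy above the separated molecules at ωB97M-V/def2-TZVP//B3LYP-D3(BJ)/def2-SVP in the gas phase goes up by 2.2 kcal/mol, from 11.4 kcal/mol to 13.6 kcal/mol.

Next we look at each transition state, one bond at a time. We speak of progress in bond orders, and by bond order is meant the Wiberg bond order in the IAO basis, at B3LYP-D3(BJ)/def2-SVP. The change sits on C2. The bond to ask about next is C2-N9, and with it the mean of the two forming bonds. The two members are about the same in the mean share of their change in bond order that the two forming bonds have made and the share of its change in bond order that C2-N9 has made, all at the transition state. That leaves the other new bond, O5-C6, at the oxygen end of the chain. How far has it come in each member? The share of its change in bond order that O5-C6 has made at the transition state of the trifluoromethyl member, 14%, is smaller than that at the transition state of the cyclopropyl member, 20%. In the cyclopropyl member we can also set the two new bonds against each other: at the transition state of the cyclopropyl member, C2-N9 and O5-C6 are about equally far along. How evenly do the bonds change across the pair? We read that off the synchronicity: the synchronicity at the transition state of the cyclopropyl member, 0.89, is larger than that at the transition state of the trifluoromethyl member, 0.66. And where on the path do the two saddle points stand? The transition state is early in both members.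

The last question is where the step ends, with the five-membered ring closed. The reaction energy in electronic energy between the separate, relaxed molecules of the two sides at ωB97M-V/def2-TZVP//B3LYP-D3(BJ)/def2-SVP in the gas phase for the trifluoromethyl member, -65.3 kcal/mol, is lower than that for the cyclopropyl member, -63.6 kcal/mol. We return once more to the barrier: the barrier in electronic energy above the separated molecules at B3LYP-D3(BJ)/def2-SVP in the gas phase for the trifluoromethyl member, 9.8 kcal/mol, is higher than that for the cyclopropyl member, 8.0 kcal/mol.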